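Student: This silyloxy ring opens to a ketene, but how high is the climb and where on the way does the transition state lie?

Tutor: Start with what the drawing shows, `C[Si](C)(C)O[C@@H:8]1[CH:9]=[CH:4][C:5]1=O>>C[Si](C)(C)O/[CH:8]=[CH:9]\[CH:4]=[C:5]=O`. On the left stands a four-membered ring. C5 carries the carbonyl oxygen, and its neighbour C8 carries the silyloxy group and one hydrogen. C9 and C4 are the other two ring carbons, joined by a double bond. On the right the ring is gone: an open chain runs from the silyloxy group on C8 to the ketene at C5. C5-C8 breaks. C9-C8 rises to a double bond and C5-C4 rises to a double bond, while C4-C9 drops to a single bond.

The step drawn here, read from left to right, is an electrocyclic ring opening of a cyclobutenone to a vinylketene.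

From these structures one would expect one concerted pericyclic event with no intermediate, so the path should run in one stage. The forecaster reasoned that losing the ring and gaining a conjugated ketene should release energy, so the transition state should be early. The forecaster argued that the donor silyloxy group on C8 would ease the opening. It thought that the carbonyl at C5 would help too, because the ketene taking shape should be strongly stabilised. It expected a barrier well below that of a plain cyclobutene opening.

Now follow the path. The level is B3LYP-D3(BJ)/def2-SVP in the gas phase and the energies are given in electronic energy, unless something else is named; a barrier is counted from the minimum at the reactant end of the path. By bond order is meant the Wiberg bond order in the IAO basis, by charge the IAO charge. Watch the bond C5-C8: 3% into the stretch of the path in which the bonds change, the electronic energy at B3LYP-D3(BJ)/def2-SVP in the gas phase stands at 9.7 kcal/mol above the minimum at the reactant end of the path; C5-C8 is 1.69 Å long (bond order 0.83).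

Where does the transition state lie? The transition state lies at 56% of the stretch of the path in which the bonds change. And how high is it? The calculation arrives at a barrier in electronic energy above the minimum at the reactant end of the path at ωB97M-V/def2-TZVP//B3LYP-D3(BJ)/def2-SVP in the gas phase that comes to 37.8 kcal/mol. Beside that figure stands a barrier in electronic energy above the minimum at the reactant end of the path at B3LYP-D3(BJ)/def2-SVP in the gas phase that comes to 34.1 kcal/mol. The blind forecast of 25.0 kcal/mol for the barrier in electronic energy above the minimum at the reactant end of the path at B3LYP-D3(BJ)/def2-SVP in the gas phase came out 9.1 kcal/mol too low. On the place of the saddle point, the blind forecast that the transition state would be early does not hold: judged by how far the bond change has come at the transition state, 56% (under 40% early, over 60% late), the transition state is central; the per cent of the stretch says where it lies on the way, which is another measure.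

How many stages does the path have? The blind forecast that the path would run in one stage holds: the path has a single stage.

And where does C5-C8 stand in its own change? C5-C8 reaches half of its change at 52% of the stretch of the path in which the bonds change. Then look at C5-C8 again: 100% into the stretch of the path in which the bonds change, the electronic energy at B3LYP-D3(BJ)/def2-SVP in the gas phase stands at 16.6 kcal/mol above the minimum at the reactant end of the path; C5-C8 is 2.45 Å long (bond order 0.11).

At 100% of that stretch the path is not yet at its end: the energy there lies 27.3 kcal/mol above the minimum at the product end of the path. The whole step has a -10.7 kcal/mol reaction energy in electronic energy between the minima at the two ends of the path at B3LYP-D3(BJ)/def2-SVP in the gas phase.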